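I start with the drawing: `F/C=[C:6](\[NH3+:5])[O-:2].[OH2:8]>>F/C=[C:6](\[NH2:5])[OH:2].[OH2:8]`. C6 carries three groups. One is N5, an ammonium nitrogen with a positive charge and H5 among its hydrogens. One is O2, an oxygen with a negative charge. The third is a double bond to a carbon that bears the fluorine. Both charged atoms sit on the same carbon, and the fluorine sits one carbon away. The second molecule is water, with O8 holding H8.

The step drawn here, read from left to right, is a proton transfer step of an addition of a nitrogen nucleophile to a heterocumulene (the proton moves in the zwitterion over one relay molecule).

Partner A is `[NH3+:5]/[C:6]([O-:2])=C\F`, which bears O2, N5, C6 and H5, and partner B is `[OH2:8]`, which bears H8 and O8.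

Now I list what has to change. H5-N5 breaks and H5-O8 forms. O8-H8 breaks and O2-H8 forms. That makes two bonds broken and two formed. N5 ends as a neutral amino group and O2 ends as a hydroxyl group. O8 gives up one hydrogen and takes another, so a water molecule stands on the right again. The double bond and the fluorine are drawn alike on both sides. That is my map of the step.

For what comes, by bond order is meant the Wiberg bond order in the IAO basis, by charge the IAO charge, at B3LYP-D3(BJ)/ma-def2-SVP (with p functions on hydrogen).

What can be foreseen from the structures alone? The forecaster reasoned that a charge-separated species collapsing to a neutral one would have a large driving force. The forecaster expected a relay through one water to be facile. The forecaster reasoned that the strongly basic O2 would pull H8 forward and that N5 would respond by releasing H5. It expected H5-N5 to be stretched appreciably and expected H5-O8 to be still long. The forecaster concluded that H5-N5 would have moved further toward its product value than H5-O8.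

I go to the transition state. How long are the four bonds there? The optimised structure has H5-O8 at 1.34 Å and O2-H8 at 1.15 Å and H5-N5 at 1.20 Å and O8-H8 at 1.28 Å at the transition state. On the distance to O8: the forecast of 1.33 Å for H5-O8 is 0.01 Å shorter than the calculated value and counts as a hit. The forecast of 1.18 Å for H5-N5 is 0.02 Å shorter than the calculated value and counts as a hit.

I need the two ends of the path to read those lengths. The path starts from an H5-N5 distance of 1.04 Å at the reactant end of the path and an O8-H8 distance of 0.99 Å. It finishes with an H5-O8 distance of 0.97 Å at the product end of the path and an O2-H8 distance of 0.99 Å.

Lengths give me positions, so now I ask how far each bond has come. I take the proton on N5. H5-N5 stands at 32% of its change in bond order at the transition state, and H5-O8 stands at 35% of its change in bond order. The blind forecast that H5-N5 would be further along than H5-O8 at the transition state does not hold: at the transition state, H5-O8 and H5-N5 are about equally far along.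

Now the other proton, H8. O2-H8 stands at 61% of its change in bond order at the transition state, and O8-H8 stands at 58% of its change in bond order. Along the path O2-H8 and O8-H8 change together. At the transition state, H5-O8 is less advanced than O2-H8.

Where does that put the saddle point between the two ends? On average the four forming and breaking bonds stand at 46% of their change in bond order at the transition state, and this is a central transition state.

Which partner gives electrons? Partner A has given up 0.11 e of charge at the transition state, and partner B has taken up 0.11 e of charge at the transition state.

Now the height of the climb. The level is ωB97M-V/def2-TZVP//B3LYP-D3(BJ)/ma-def2-SVP (with p functions on hydrogen) in a conductor-like polarizable continuum model of water and the energies are given in electronic energy, unless something else is named; a barrier is counted from the separated molecules; the geometries were optimised in that medium too. The calculation arrives at a barrier in electronic energy above the separated molecules at ωB97M-V/def2-TZVP//B3LYP-D3(BJ)/ma-def2-SVP (with p functions on hydrogen) in a conductor-like polarizable continuum model of water that comes to 3.2 kcal/mol. The blind forecast of 4.0 kcal/mol for the barrier in electronic energy above the separated molecules at ωB97M-V/def2-TZVP//B3LYP-D3(BJ)/ma-def2-SVP (with p functions on hydrogen) in a conductor-like polarizable continuum model of water lies 0.8 kcal/mol over the calculated value and counts as a hit.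

What does bending each partner into shape cost? The 14.8 kcal/mol of electronic energy to distort partner A, the 32.1 kcal/mol of electronic energy to distort partner B and the electronic interaction energy of -44.3 kcal/mol between them add up to the barrier of 2.6 kcal/mol in electronic energy above the separated molecules at B3LYP-D3(BJ)/ma-def2-SVP (with p functions on hydrogen) in a conductor-like polarizable continuum model of water. The electronic distortion energy of partner B at B3LYP-D3(BJ)/ma-def2-SVP (with p functions on hydrogen) in a conductor-like polarizable continuum model of water, 32.1 kcal/mol, is larger than that of partner A, 14.8 kcal/mol.

One question remains: where does the step end? The calculation closes it with a reaction energy in electronic energy between the separate, relaxed molecules of the two sides at ωB97M-V/def2-TZVP//B3LYP-D3(BJ)/ma-def2-SVP (with p functions on hydrogen) in a conductor-like polarizable continuum model of water that comes to -8.8 kcal/mol.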